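In `c1cncc([C@H:6]2[N:9]=[CH:3][CH2:7]2)c1>>c1cncc(/[CH:6]=[N:9]\[CH:3]=[CH2:7])c1`, a pyridine ring stands on C6 of the four-membered ring, whose other atoms are N9, C3 and C7. C6 also carries one hydrogen and has N9 and C7 as ring neighbours. C3 carries one hydrogen and is joined to N9 by the double bond of the ring, and C7 is a methylene group between C3 and C6. On the right the ring is gone: the pyridine ring stands on C6 of an open chain that runs through N9 and C3 and ends at C7, a methylene end.

As drawn, from left to right, this step is a four-electron ring opening of a 1-azetine.

Reading the two sides atom by atom, the C7-C6 bond breaks. C7-C3 rises to a double bond, N9-C6 rises to a double bond, and C3-N9 drops to a single bond.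

Two questions are open. How high is the saddle point that joins these two structures? And how far do the barrier and the reaction energy differ from one level of theory to another?

The saddle point and the minima on both sides were optimised at B3LYP-D3(BJ)/def2-SVP in the gas phase, and every other level below is a single point on those structures. Throughout, the level is B3LYP-D3(BJ)/def2-SVP in the gas phase and the energies are given in electronic energy, unless something else is named; a barrier is counted from the reactant at its lowest located minimum. For the ring opening, the calculation finds a 35.0 kcal/mol barrier in electronic energy above the reactant at its lowest located minimum at B3LYP-D3(BJ)/def2-SVP in the gas phase. The two sides stand at a reaction energy in electronic energy between the separate, relaxed molecules of the two sides at B3LYP-D3(BJ)/def2-SVP in the gas phase that comes to -8.5 kcal/mol.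

The next level keeps the basis set of the geometry's own level. Its single point shows a 35.6 kcal/mol barrier in electronic energy above the reactant at its lowest located minimum at B3LYP/def2-SVP//B3LYP-D3(BJ)/def2-SVP in the gas phase. The two sides now stand at a reaction energy in electronic energy between the separate, relaxed molecules of the two sides at B3LYP/def2-SVP//B3LYP-D3(BJ)/def2-SVP in the gas phase that comes to -8.6 kcal/mol. As for the shift, in electronic energy in the gas phase, the change from B3LYP-D3(BJ)/def2-SVP to B3LYP/def2-SVP//B3LYP-D3(BJ)/def2-SVP moves the barrier, counted from the reactant at its lowest located minimum, by 0.6 kcal/mol, which counts as about the same.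

The last level changes both the functional and the basis set. Its single point on the same structures shows a 39.0 kcal/mol barrier in electronic energy above the reactant at its lowest located minimum at M06-2X/def2-TZVP//B3LYP-D3(BJ)/def2-SVP in the gas phase. For the two sides, the structures yield a reaction energy in electronic energy between the separate, relaxed molecules of the two sides at M06-2X/def2-TZVP//B3LYP-D3(BJ)/def2-SVP in the gas phase that comes to -5.2 kcal/mol. As for the shift here, in electronic energy in the gas phase, the change from B3LYP-D3(BJ)/def2-SVP to M06-2X/def2-TZVP//B3LYP-D3(BJ)/def2-SVP raises the barrier, counted from the reactant at its lowest located minimum, by 4.0 kcal/mol.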